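Which bonds have to be made and broken in `O=c1o[cH:9][cH:2][cH:1][cH:5]1.N#Cc1cccc([CH:7]=[CH2:8])c1>>N#Cc1cccc([C@H:7]2[C@@H:5]3C(=O)O[C@@H:9]([CH:2]=[CH:1]3)[CH2:8]2)c1`?

The step drawn here, read from left to right, is a Diels-Alder reaction of a 2-pyrone with an alkene.

C5-C7 and C9-C8 are the two bonds that form, and no bond is drawn as breaking. On the left stand two molecules. The pyrone is a six-membered ring of five carbon atoms and one oxygen atom, with a carbonyl group on a carbon next to that oxygen. Its four other ring carbons run C9, C2, C1, C5 from the ring oxygen round to the carbonyl carbon, with C2-C9 and C5-C1 drawn as double bonds. The other molecule is an alkene: a benzene ring that carries a cyano group and, meta to it, a vinyl group. C7 is the vinyl carbon bonded to the benzene ring, and C8 is the methylene end.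

Within the pyrone, C5-C1 drops to a single bond, C2-C9 drops to a single bond and C1-C2 rises to a double bond. In the alkene, C7-C8 drops to a single bond. On the right stands one molecule, a bicyclic lactone in which C5 and C9 are the bridgeheads, and the ester group, the C1-C2 unit and the C7-C8 unit are the three bridges between them. C5, C7 and C9 are drawn there as defined stereocentres, each with one hydrogen, and C8 is a methylene group.

The class is one in which two molecules become one; everything here is at B3LYP-D3(BJ)/def2-SVP in the gas phase, the geometries and harmonic frequencies too; for both reaction energies the reactant side's energy is taken off the product side's: a difference between the separate, relaxed molecules of the two sides. For this step the calculation gives a reaction energy of -23.4 kcal/mol in electronic energy and of -18.8 kcal/mol with zero-point energy: its correction is +4.6 kcal/mol. The correction is a change in zero-point energy, the energy that every vibration keeps even at absolute zero: one molecule made from two has more vibrations than the two had together. Leaving the class aside and counting all 22,029 computed steps in which two molecules become one, none larger than 28 non-hydrogen atoms, the middle one of the corrections is +4.5 kcal/mol; four in five stay between +3.4 kcal/mol and +5.6 kcal/mol; for a similar step of a class not counted here: add 4.5 kcal/mol to its electronic reaction energy; margin 1.1 kcal/mol. That count is mostly of cycloadditions, though, and a whole class of any kind can lie outside its margin. For the 317 steps counted in this class alone the correction has a median of +4.5 kcal/mol and spans +4.1 kcal/mol to +4.9 kcal/mol in four cases of five; the step told here stands inside that range. The finer rule puts the reaction energy with zero-point energy of a further step of the class at its electronic reaction energy plus 4.5 kcal/mol, margin 0.4 kcal/mol, as far as that range reaches from the median; neither margin says how accurate a reaction energy is at this level: each measures the spread of the correction. Worked on this step, the rule by the count of molecules gives -18.9 kcal/mol; computed: -18.8 kcal/mol; 0.1 kcal/mol apart, inside the count's margin of 1.1 kcal/mol. By the class's median, -23.4 kcal/mol plus 4.5 kcal/mol, the estimate for this step is -18.9 kcal/mol: a gap of 0.1 kcal/mol to the computed -18.8 kcal/mol, inside the class's margin of 0.4 kcal/mol; of the two rules neither lands nearer.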